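Student: Which bonds change in this step, and how far does its barrier depend on the kind of calculation?

Tutor: Start with the groups on the reacting atoms, which you can read straight off the drawing: `CC(C)(C)[C:2]#[N+:5][CH2-:6].CCO[C:8]#[CH:7]>>CCO[C:8]1=[CH:7][CH2:6][N:5]=[C:2]1C(C)(C)C`. As drawn, from left to right, this step is a 1,3-dipolar cycloaddition of a nitrile ylide to an alkyne. In the nitrile ylide, C2 carries a tert-butyl group and a triple bond to N5, which bears a formal positive charge. N5 is also bonded to C6, a methylene end with a formal negative charge. In the alkyne, C8 carries an ethoxy group through its oxygen and a triple bond to C7, the terminal carbon with its one hydrogen. Two bonds form: C2-C8 joins the carbon bearing the tert-butyl group to the carbon bearing the ethoxy group, and C6-C7 joins the methylene end to the terminal alkyne carbon. The bond between C8 and C7 is drawn triple on the left and double on the right, and the triple bond at N5 likewise becomes a double bond. New in the product is a five-membered ring holding one nitrogen, with both formal charges gone. Barriers from the separated molecules, in electronic energy, in the gas phase, on geometries optimised at B3LYP-D3(BJ)/def2-SVP. Between B3LYP-D3(BJ)/def2-SVP and B3LYP-D3(BJ)/def2-TZVP this step's barrier moves by +2.4 kcal/mol: from 2.9 kcal/mol to 5.3 kcal/mol. Computed alike, 415 steps of its class show a median move of +1.6 kcal/mol; the middle eight tenths reach from +1.3 kcal/mol to +2.2 kcal/mol: this step lies over the upper end of that span. Take what B3LYP-D3(BJ)/def2-SVP gives for the barrier of a next step computed alike, add the class's median, and the result estimates the B3LYP-D3(BJ)/def2-TZVP barrier within an allowance of 0.6 kcal/mol: in eight of ten cases or more a counted step stayed within the allowance. Left as it stands, this step's 2.9 kcal/mol at B3LYP-D3(BJ)/def2-SVP lies 2.4 kcal/mol from its barrier at B3LYP-D3(BJ)/def2-TZVP; the sum comes to 4.5 kcal/mol with the median, 0.8 kcal/mol away: outside the allowance. This step is one of the 415 steps counted.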